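Two bonds have to be made in `CC(C)/[CH:4]=[S+:2]/[O-:5].C/[CH:8]=[CH:3]\C(F)(F)F>>CC(C)[C@H:4]1[S:2][O:5][C@@H:8](C)[C@H:3]1C(F)(F)F`: C4-C3 and O5-C8. No bond has to break outright. C4-S2 drops to a single bond, and C3-C8 drops to a single bond. The product is a ring of five atoms, C4, S2, O5, C8 and C3, with the isopropyl group on C4, the methyl group on C8 and the trifluoromethyl group on C3. As drawn, from left to right, this step is a 1,3-dipolar cycloaddition of a sulfine (a thiocarbonyl oxide) to an alkene. In the calculation the reacting atoms form a ring of five atoms at the saddle point, in an endo shape.

Two things are open. How high is that saddle point? And when someone speaks of the barrier of this step, which number do they mean? A height needs stated terms, and these come first. Unless something else is named, an energy here is an electronic energy at ωB97M-V/def2-TZVP on geometries from B3LYP-D3(BJ)/def2-SVP in the gas phase, and a barrier is counted from the separated molecules. On those terms the step has a barrier of 17.7 kcal/mol in electronic energy above the separated molecules at ωB97M-V/def2-TZVP//B3LYP-D3(BJ)/def2-SVP in the gas phase.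

That number treats the nuclei as standing still. What has to be known once the molecules vibrate at their lowest level? Counting the zero-point energy, the step has a barrier of 19.4 kcal/mol in electronic energy with zero-point energy above the separated molecules at ωB97M-V/def2-TZVP//B3LYP-D3(BJ)/def2-SVP in the gas phase. And what of the thermal terms that turn this into an enthalpy? The saddle point then presents a barrier of 18.6 kcal/mol in enthalpy above the separated molecules at ωB97M-V/def2-TZVP//B3LYP-D3(BJ)/def2-SVP in the gas phase.

The free energy of activation is the gap in free energy between the saddle point and the separated molecules, the quantity that enters the rate constant. Taking every mode as harmonic, the calculation arrives at a barrier of 33.8 kcal/mol in free energy (harmonic, 1 atm) above the separated molecules at ωB97M-V/def2-TZVP//B3LYP-D3(BJ)/def2-SVP in the gas phase. Can the softest vibrations be trusted as harmonic oscillators? With the low modes handled apart, the step has a barrier of 34.0 kcal/mol in free energy (low modes after Grimme, 1 atm) above the separated molecules at ωB97M-V/def2-TZVP//B3LYP-D3(BJ)/def2-SVP in the gas phase.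

One choice remains, the standard state. What happens when it is given as a concentration? For harmonic modes the step then has a barrier of 31.9 kcal/mol in free energy (harmonic, 1 M) above the separated molecules at ωB97M-V/def2-TZVP//B3LYP-D3(BJ)/def2-SVP in the gas phase. With both treatments in place, the step has a barrier of 32.1 kcal/mol in free energy (low modes after Grimme, 1 M) above the separated molecules at ωB97M-V/def2-TZVP//B3LYP-D3(BJ)/def2-SVP in the gas phase. How much separates this number from the bare electronic barrier? Going from electronic energy to free energy (low modes after Grimme, 1 M) at B3LYP-D3(BJ)/def2-SVP in the gas phase raises the barrier, counted from the separated molecules, by 14.4 kcal/mol.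

Where does the path lead beyond the saddle point? The step has a -25.1 kcal/mol reaction energy in electronic energy between the minima at the two ends of the path at ωB97M-V/def2-TZVP//B3LYP-D3(BJ)/def2-SVP in the gas phase. The same step shows a -30.6 kcal/mol reaction energy in electronic energy between the minima at the two ends of the path at B3LYP-D3(BJ)/def2-SVP in the gas phase.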